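Which bonds change in the step `C=[C:4](O)[C:7](=O)[NH:8]C>>C[N:8]=[C:7]=O.C=[CH:4]O`, and how high is its barrier? As drawn, the reactant `C=[C:4](O)[C:7](=O)[NH:8]C` is a secondary amide whose carbonyl carbon C7 is bonded to C4, and C4 is a carbon of an alkene. C4 bears a hydroxyl group and is double-bonded to a terminal methylene group, so it carries no hydrogen in the reactant. C7 bears the carbonyl oxygen, and N8 bears a methyl group and H8, its one hydrogen. By its class are meant the steps of two public data sets, computed anew, that share its pattern of bonds formed, broken and changed in order between the same elements. Four atoms react: H8, N8, C7 and C4. The hydroxyl group, the methylene group, the carbonyl oxygen and the methyl group stand next to them and, as drawn, keep their bonds. N8 and C4 stand one atom apart, with C7 between them, and H8 passes from one to the other. The N8-H8 bond breaks and the new C4-H8 bond forms, and the C7-C4 bond breaks, so one molecule becomes two. At the saddle point the reacting atoms form a ring of four atoms. The N8-C7 bond rises to a double bond, and this is what is new in `C[N:8]=[C:7]=O`, methyl isocyanate: C7 now bears two double bonds, one to the oxygen and one to N8, and N8 bears the methyl group and no hydrogen. The other product is the enol `C=[CH:4]O`, in which C4 bears the former H8 where C7 stood, beside its hydroxyl and methylene groups. Barriers from the minimum at the reactant end of the path, in electronic energy, in the gas phase, on geometries optimised at B3LYP-D3(BJ)/def2-SVP. From M06-2X/def2-TZVP to ωB97M-V/def2-TZVP this step's barrier goes from 81.0 kcal/mol to 80.5 kcal/mol: by -0.5 kcal/mol. That move has a median of -0.5 kcal/mol in its class (175 steps computed alike) and runs from -2.0 kcal/mol to +0.7 kcal/mol in eight of ten: this step lies inside that span. A small median move, -0.5 kcal/mol: what counts on a next step of this class computed alike is the allowance, 1.5 kcal/mol around the barrier at M06-2X/def2-TZVP with the median added: it held in eight of ten or more of these steps. For this step the sum is 80.5 kcal/mol and the barrier at ωB97M-V/def2-TZVP 80.5 kcal/mol: 0.0 kcal/mol apart, within the allowance; without the median added the miss is 0.5 kcal/mol; this step is one of the 175 steps counted.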